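The question is how high the barrier of this step is and what that number depends on. In `CO[c:5]1[cH:2][cH:9]o[cH:7]1.COC(=O)OC[CH:4]=[O:8]>>COC(=O)OC[C@@H:4]1[C@@H:7]2O[C@@H:9]([CH:2]=[C:5]2OC)[O:8]1`, the methoxy group sits on C5 of the five-membered ring, and C7, a ring carbon bonded to the ring oxygen, stands next to it. On the other side of the ring oxygen lies C9, joined to C2. The aldehyde carbon C4 carries a methylene group bearing the methyl carbonate, and O8 is its carbonyl oxygen. C7-C4 forms and C9-O8 closes. C4-O8 drops to a single bond, C5-C2 rises to a double bond, and C7-C5 and C2-C9 drop to single bonds. The reacting atoms form a ring of six atoms at the transition state, on the exo path.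

The step drawn here, read from left to right, is a hetero-Diels-Alder reaction of a diene with a heterodienophile.

The forecaster reasoned that a carbonyl group is a poor partner compared with an alkene. It thought the five-membered ring would also have to give up its stabilisation. The forecaster expected a barrier above that of such a ring with an activated alkene. For the reaction energy, the forecaster reasoned that two new sigma bonds would replace a carbon-oxygen pi bond and part of the ring's pi system. It expected the lost ring stabilisation and the bicyclic frame to take back much of that gain. The surviving enol ether should help the product a little. The forecaster concluded that the reaction should release energy on balance.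

For the height of the saddle point, unless something else is named, an energy here is an electronic energy at ωB97M-V/def2-TZVP on geometries from B3LYP-D3(BJ)/def2-SVP in the gas phase and a barrier is counted from the separated molecules. The calculation places it at a barrier of 16.2 kcal/mol above the separated molecules, in electronic energy at ωB97M-V/def2-TZVP//B3LYP-D3(BJ)/def2-SVP in the gas phase. The blind forecast of 24.0 kcal/mol for the barrier in electronic energy above the separated molecules at ωB97M-V/def2-TZVP//B3LYP-D3(BJ)/def2-SVP in the gas phase turned out 7.8 kcal/mol too high.

This number is only the start of a series. With zero-point energy the step has a barrier of 18.1 kcal/mol above the separated molecules, in electronic energy with zero-point energy at ωB97M-V/def2-TZVP//B3LYP-D3(BJ)/def2-SVP in the gas phase. The enthalpy of activation is the heat content of the saddle point minus that of the starting point, with zero-point and thermal vibrational energy included. In these terms the climb comes out as a barrier of 17.5 kcal/mol above the separated molecules, in enthalpy at ωB97M-V/def2-TZVP//B3LYP-D3(BJ)/def2-SVP in the gas phase. Free energy comes next, with a barrier of 31.0 kcal/mol above the separated molecules, in free energy (harmonic, 1 atm) at ωB97M-V/def2-TZVP//B3LYP-D3(BJ)/def2-SVP in the gas phase. Treating the low modes after Grimme brings a barrier of 32.1 kcal/mol above the separated molecules, in free energy (low modes after Grimme, 1 atm) at ωB97M-V/def2-TZVP//B3LYP-D3(BJ)/def2-SVP in the gas phase. The standard state is the remaining choice, and the harmonic treatment gives a barrier of 29.1 kcal/mol above the separated molecules, in free energy (harmonic, 1 M) at ωB97M-V/def2-TZVP//B3LYP-D3(BJ)/def2-SVP in the gas phase. The treatment after Grimme gives a barrier of 30.3 kcal/mol above the separated molecules, in free energy (low modes after Grimme, 1 M) at ωB97M-V/def2-TZVP//B3LYP-D3(BJ)/def2-SVP in the gas phase.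

The other starting point is the minimum at the reactant end of the path. From there the saddle point lies at a barrier of 21.2 kcal/mol above the complex of the two partners, in electronic energy at ωB97M-V/def2-TZVP//B3LYP-D3(BJ)/def2-SVP in the gas phase. Its free-energy counterpart is a barrier of 25.0 kcal/mol above the complex of the two partners, in free energy (harmonic, 1 M) at ωB97M-V/def2-TZVP//B3LYP-D3(BJ)/def2-SVP in the gas phase. How far apart do the two zeros lie? Counted from the complex of the two partners the barrier in electronic energy at B3LYP-D3(BJ)/def2-SVP in the gas phase is 6.9 kcal/mol higher than counted from the separated molecules. The depth of the complex is no sharp number here: in a double-zeta basis close partners borrow each other's basis functions, and that lowers both the complex and the transition state by a few kcal/mol against the separated molecules.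

Where does the step lead? The two sides differ by a reaction energy that comes to -7.2 kcal/mol between the separate, relaxed molecules of the two sides, in electronic energy at ωB97M-V/def2-TZVP//B3LYP-D3(BJ)/def2-SVP in the gas phase. The blind forecast of -7.0 kcal/mol for the reaction energy in electronic energy between the separate, relaxed molecules of the two sides at ωB97M-V/def2-TZVP//B3LYP-D3(BJ)/def2-SVP in the gas phase turned out 0.2 kcal/mol too high, which counts as a hit. The path shows a reaction energy that comes to -2.2 kcal/mol between the minima at the two ends of the path, in electronic energy at ωB97M-V/def2-TZVP//B3LYP-D3(BJ)/def2-SVP in the gas phase. The geometry method shows a reaction energy that comes to 4.1 kcal/mol between the minima at the two ends of the path, in electronic energy at B3LYP-D3(BJ)/def2-SVP in the gas phase.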